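The chain of three nitrogens in `COC(=O)C[N-:5]/[N+:4](C)=[N:1]/C` has two different ends. N1 carries a methyl group and is joined by a double bond to the central N4, which carries a second methyl group and the formal positive charge. N5 carries the formal negative charge and a methylene group, and that methylene group is joined to the ester group. The alkyne `Cl[C:7]#[CH:9]` is just as unsymmetrical: C7 bears the chlorine, and C9 bears a hydrogen.

Which atoms can meet? Each end of the chain must bond to one carbon of the triple bond, and there are two ways of doing that. On path 1, N1-C9 and N5-C7 form, as drawn in `COC(=O)C[N-:5]/[N+:4](C)=[N:1]/C.Cl[C:7]#[CH:9]>>COC(=O)C[N:5]1[N:4](C)[N:1](C)[CH:9]=[C:7]1Cl`. On path 2, N1-C7 and N5-C9 form, as drawn in `COC(=O)C[N-:5]/[N+:4](C)=[N:1]/C.Cl[C:7]#[CH:9]>>COC(=O)C[N:5]1[N:4](C)[N:1](C)[C:7](Cl)=[CH:9]1`. On either path N1-N4 drops to a single bond. Each product holds a ring of five atoms, three nitrogens and two carbons, with a carbon-carbon double bond. In `COC(=O)C[N:5]1[C:7](Cl)=[CH:9][N:1](C)[N:4]1C` the chlorine stands on the ring carbon bonded to N5. In `COC(=O)C[N:5]1[CH:9]=[C:7](Cl)[N:1](C)[N:4]1C` it stands on the ring carbon bonded to N1.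

Which pairing should carry the lower barrier? The forecaster reasoned that N5 would be the nucleophilic end of the chain. It reasoned that the ester group would damp that character without removing it. The forecaster thought that N1 would be the less electron-rich end. The forecaster judged that chlorine would direct the larger frontier coefficients to C9. It thought that C7 could best tolerate a developing negative charge since chlorine would stabilise an adjacent anionic centre. The forecaster expected that N5 would bond to C9 and that C7 would bond to N1. It argued that path 1 would build charge on the unsubstituted carbon instead. It argued that path 1 would place the chlorine beside the nitrogen with the ester arm, which would carry a penalty. The forecaster expected that path 2 would have the lower barrier.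

What follows is electronic energy at ωB97M-V/def2-TZVP on geometries from B3LYP-D3(BJ)/def2-SVP in the gas phase wherever nothing else is named, with each barrier counted from the separated molecules. The blind forecast that path 2 would have the lower barrier does not hold: the barrier in electronic energy above the separated molecules at ωB97M-V/def2-TZVP//B3LYP-D3(BJ)/def2-SVP in the gas phase on path 2, 27.0 kcal/mol, and that on path 1, 26.1 kcal/mol, are about the same.

How wide is the gap between the two paths? The barrier in electronic energy above the separated molecules at ωB97M-V/def2-TZVP//B3LYP-D3(BJ)/def2-SVP in the gas phase of path 1 and that of path 2 lie 0.9 kcal/mol apart, which counts as about the same. Path 1 and path 2 lie too close to name a winner.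

What do the two saddle points look like? The new bonds can be measured on each path. On path 1, N1-C9 at the transition state of path 1, 2.15 Å, and N5-C7, 2.17 Å, are about the same. On path 2, N1-C7 at the transition state of path 2, 2.17 Å, and N5-C9, 2.17 Å, are about the same.

How far have these bonds come? By bond order is meant the Wiberg bond order in the IAO basis, at B3LYP-D3(BJ)/def2-SVP. Read that way, N1-C9 has covered 28% of the way to its product bond order at the transition state of path 1, and N5-C7 has covered 30% of the way to its product bond order. Path 2 comes next: N1-C7 has covered 30% of the way to its product bond order at the transition state of path 2, and N5-C9 has covered 29% of the way to its product bond order. Within each path the two bonds can be set against each other: N5-C7 and N1-C9 are about equally far along at the transition state of path 1, and N1-C7 and N5-C9 are about equally far along at the transition state of path 2. As for the position of the saddle points along the paths, the transition state is early in both paths.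

What about the two products, with the chlorine on different ring carbons? The reaction energy in electronic energy between the separate, relaxed molecules of the two sides at ωB97M-V/def2-TZVP//B3LYP-D3(BJ)/def2-SVP in the gas phase on path 2, -57.4 kcal/mol, and that on path 1, -57.8 kcal/mol, are about the same.

How do the barriers read at the geometry's own level? The barrier in electronic energy above the separated molecules at B3LYP-D3(BJ)/def2-SVP in the gas phase on path 2, 20.3 kcal/mol, and that on path 1, 19.8 kcal/mol, are about the same.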